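I read the drawing before anything else: `CC(=O)N(C)[C:1]1=[CH:11][CH2:10][CH:5]=[CH:3][CH2:6]1>>CC(=O)N(C)[c:1]1[cH:11][cH:10][cH:5][cH:3][cH:6]1.[H][H]`. Two ring carbons carry the hydrogens that matter, H6 on C6 and H10 on C10. Each of these carbons holds a second hydrogen too, and that one stays. The substituent is an amide nitrogen with a methyl group and an acetyl group, and it sits on C1. C1 is bonded to C6. So one reacting carbon has the substituted carbon as a neighbour. C10 is different. Its neighbours are C11 and C5, and each of those carries one hydrogen and no group. C3 is the other neighbour of C6, and it also carries one hydrogen. The ring has six members. Two of its bonds are drawn double, C1-C11 and C3-C5. The ring leads from C6 to C10 through C1 and C11 on one side, and through C3 and C5 on the other.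

The step drawn here, read from left to right, is a loss of dihydrogen from a cyclohexa-1,4-diene to an arene.

Now the bonds, one by one. H10-H6 forms. H10-C10 breaks. C6-H6 breaks. Those three are the changes at the hydrogens. The rest happens in the ring. C10-C11, C10-C5, C1-C6 and C6-C3 gain double-bond character. C11-C1 and C3-C5 lose double-bond character. That accounts for all six ring bonds. The amide group is drawn the same on both sides.

What would one expect from these structures? The forecaster reasoned that the amide group would have only a small influence on the breaking bonds. It thought the carbonyl would make the ring slightly less eager to give up its hydrogens. The forecaster reasoned that the barrier would come mainly from the cost of stretching two carbon-hydrogen bonds at once. The forecaster judged the two ring carbons chemically similar, so it expected the two carbon-hydrogen bonds to break in concert. Neither bond should run clearly ahead of the other. The forecaster expected a roughly central transition state. It also expected a single saddle and one stage.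

That leaves me three questions. How high is the top? Where on the path does it lie? Do the two carbon-hydrogen bonds go as a pair?

Before any number, I fix the terms. Unless something else is named, an energy here is an electronic energy at B3LYP-D3(BJ)/def2-SVP in the gas phase, and a barrier is counted from the minimum at the reactant end of the path. The bond orders are of Wiberg's kind, in the IAO basis.

I go straight to the top of the climb. Where does the transition state lie? The transition state lies at 35% of the stretch of the path in which the bonds change. Three bonds are worth watching at that point: H10-H6, H10-C10 and C6-H6. At 35% of the stretch of the path in which the bonds change the electronic energy at B3LYP-D3(BJ)/def2-SVP in the gas phase is 46.6 kcal/mol above the minimum at the reactant end of the path, with H10-H6 at 1.03 Å (bond order 0.42), H10-C10 at 1.50 Å (0.46), C6-H6 at 1.50 Å (0.46).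

Now the height. The climb comes out as a 46.6 kcal/mol barrier in electronic energy above the minimum at the reactant end of the path at B3LYP-D3(BJ)/def2-SVP in the gas phase. Beside it stands a 50.2 kcal/mol barrier in electronic energy above the minimum at the reactant end of the path at ωB97M-V/def2-TZVP//B3LYP-D3(BJ)/def2-SVP in the gas phase. The blind forecast of 45.0 kcal/mol for the barrier in electronic energy above the minimum at the reactant end of the path at B3LYP-D3(BJ)/def2-SVP in the gas phase lies 1.6 kcal/mol under the calculated value and counts as a hit. As for the place of the saddle on the path, the blind forecast that the transition state would be central holds: judged by how far the bond changes have come, the transition state is central.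

Next question. Do the two carbon-hydrogen bonds go one after the other, or as a pair? Along the path H10-C10 and C6-H6 change together. The blind forecast that the two bonds would change together along the path is left without a verdict here.

That settles what I can settle at the top. On the shape of the whole path, the forecast that the path would run in one stage holds: the path runs in one stage.

I move on to the far part of the stretch and watch the same three bonds. At 95% of the stretch of the path in which the bonds change the electronic energy at B3LYP-D3(BJ)/def2-SVP in the gas phase is 22.1 kcal/mol above the minimum at the reactant end of the path, with H10-H6 at 0.77 Å (bond order 0.93), H10-C10 at 2.10 Å (0.05), C6-H6 at 2.08 Å (0.05). At 95% of that stretch the path is not yet at its end: the energy there lies 24.3 kcal/mol above the minimum at the product end of the path. The calculation gives a reaction energy of -2.2 kcal/mol in electronic energy between the minima at the two ends of the path at B3LYP-D3(BJ)/def2-SVP in the gas phase.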